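I start with what hangs on each atom, in this step: `CCOC(=O)[N-:5]/[N+:8](C)=[N:9]/C.[CH:3]#[CH:4]>>CCOC(=O)[N:5]1[N:8](C)[N:9](C)[CH:3]=[CH:4]1`. N5 carries the ethoxycarbonyl group and the formal negative charge. N8 in the middle carries a methyl group and the formal positive charge. N9 carries a methyl group too, and it is double-bonded to N8. C3 and C4 carry only hydrogen.

As drawn, from left to right, this step is a 1,3-dipolar cycloaddition of an azimine to an alkyne.

Now I write down the bond changes. N9-C3 forms. N5-C4 forms. N9-N8 drops to a single bond. The triple bond C3-C4 ends as a double bond. Two bonds form, so the product is a five-membered ring, and both formal charges are gone from it.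

That settles the drawing. Next I fix where the energies stand. The saddle point and the minima on both sides were optimised at B3LYP-D3(BJ)/def2-SVP, and every other level is a single point on those geometries. So I have three questions. How high is this saddle point? What does each other level give for it? How far does each of those numbers lie from the number at the geometry's own level?

Unless something else is named, an energy here is an electronic energy at B3LYP-D3(BJ)/def2-SVP in the gas phase, and a barrier is counted from the separated molecules.

I begin at home, where the calculation finds a barrier in electronic energy above the separated molecules at B3LYP-D3(BJ)/def2-SVP in the gas phase that comes to 6.3 kcal/mol. I now go through the levels by name, one functional after another, and one basis set after another within each. My next entry is a barrier in electronic energy above the separated molecules at B3LYP-D3(BJ)/6-31G(d)//B3LYP-D3(BJ)/def2-SVP in the gas phase that comes to 6.0 kcal/mol. I move to the next name and note a barrier in electronic energy above the separated molecules at M06-2X/6-31G(d)//B3LYP-D3(BJ)/def2-SVP in the gas phase that comes to 8.8 kcal/mol. Beside it I put a barrier in electronic energy above the separated molecules at M06-2X/6-311+G(d,p)//B3LYP-D3(BJ)/def2-SVP in the gas phase that comes to 11.1 kcal/mol. The third name starts with a barrier in electronic energy above the separated molecules at ωB97X-D/def2-SVP//B3LYP-D3(BJ)/def2-SVP in the gas phase that comes to 9.3 kcal/mol. Its entry with the other basis set is a barrier in electronic energy above the separated molecules at ωB97X-D/6-311+G(d,p)//B3LYP-D3(BJ)/def2-SVP in the gas phase that comes to 12.3 kcal/mol.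

Now the whole step, from the two molecules to the ring. At home I have a reaction energy in electronic energy between the separate, relaxed molecules of the two sides at B3LYP-D3(BJ)/def2-SVP in the gas phase that comes to -66.5 kcal/mol. In the same order, I note a reaction energy in electronic energy between the separate, relaxed molecules of the two sides at B3LYP-D3(BJ)/6-31G(d)//B3LYP-D3(BJ)/def2-SVP in the gas phase that comes to -65.6 kcal/mol. The next name brings a reaction energy in electronic energy between the separate, relaxed molecules of the two sides at M06-2X/6-31G(d)//B3LYP-D3(BJ)/def2-SVP in the gas phase that comes to -69.8 kcal/mol. With its other basis set comes a reaction energy in electronic energy between the separate, relaxed molecules of the two sides at M06-2X/6-311+G(d,p)//B3LYP-D3(BJ)/def2-SVP in the gas phase that comes to -64.7 kcal/mol. The third name brings a reaction energy in electronic energy between the separate, relaxed molecules of the two sides at ωB97X-D/def2-SVP//B3LYP-D3(BJ)/def2-SVP in the gas phase that comes to -73.1 kcal/mol. I close this list with a reaction energy in electronic energy between the separate, relaxed molecules of the two sides at ωB97X-D/6-311+G(d,p)//B3LYP-D3(BJ)/def2-SVP in the gas phase that comes to -65.2 kcal/mol.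

That leaves my third question, and I keep the same order for it. Set against B3LYP-D3(BJ)/def2-SVP, B3LYP-D3(BJ)/6-31G(d)//B3LYP-D3(BJ)/def2-SVP moves the barrier, counted from the separated molecules, by 0.3 kcal/mol, which counts as about the same, both in electronic energy in the gas phase. I take the next entry. Set against B3LYP-D3(BJ)/def2-SVP, M06-2X/6-31G(d)//B3LYP-D3(BJ)/def2-SVP raises the barrier, counted from the separated molecules, by 2.5 kcal/mol, both in electronic energy in the gas phase. Its partner comes now. Set against B3LYP-D3(BJ)/def2-SVP, M06-2X/6-311+G(d,p)//B3LYP-D3(BJ)/def2-SVP raises the barrier, counted from the separated molecules, by 4.8 kcal/mol, both in electronic energy in the gas phase. On to the third name. Set against B3LYP-D3(BJ)/def2-SVP, ωB97X-D/def2-SVP//B3LYP-D3(BJ)/def2-SVP raises the barrier, counted from the separated molecules, by 3.0 kcal/mol, both in electronic energy in the gas phase. One entry remains. Set against B3LYP-D3(BJ)/def2-SVP, ωB97X-D/6-311+G(d,p)//B3LYP-D3(BJ)/def2-SVP raises the barrier, counted from the separated molecules, by 6.0 kcal/mol, both in electronic energy in the gas phase.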